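`O=[C:8]1[CH2:6][CH:3]=[CH:7][C@@H:9](c2ccccc2Cl)[O:2]1`

The carbonyl carbon C8 sits next to the ring oxygen O2 and the methylene carbon C6. On the other side of O2 stands C9, which bears one hydrogen and a phenyl ring with a chlorine ortho to the point of attachment. C9 is bonded to the alkene carbon C7, whose double-bond partner C3 is bonded back to C6.

What reaction do these atoms take part in? As drawn, it is `O=[C:8]1[CH2:6][CH:3]=[CH:7][C@@H:9](c2ccccc2Cl)[O:2]1>>O=[C:8]=[O:2].Clc1ccccc1/[CH:9]=[CH:7]\[CH:3]=[CH2:6]`. The reactant `O=C1CC=C[C@@H](c2ccccc2Cl)O1` has a six-membered ring of five carbons and one oxygen. The right-hand side holds two molecules, `O=C=O` and `C=C/C=C\c1ccccc1Cl`.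

Which bonds are cut? C6-C8 breaks. C9-O2 breaks. These two cuts free the unit made of C8, O2 and the carbonyl oxygen, and that unit leaves as carbon dioxide. The ring is gone on the right-hand side, and the aryl ring stays on C9.

What becomes of the bonds within the departing unit? O2-C8 rises to a double bond, so C8 carries two double bonds to oxygen in the product.

And the four carbons left behind? C6-C3 rises to a double bond. C7-C9 rises to a double bond. C3-C7 drops to a single bond. The chain C6, C3, C7, C9 is now the diene, with a methylene end at C6 and the aryl ring at C9. C9 is a stereocentre in the reactant and an alkene carbon in the diene, which is drawn with the aryl ring and the vinyl end cis across C7-C9.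

Energies are electronic, at B3LYP-D3(BJ)/def2-SVP; the barrier is counted from the minimum at the reactant end of the path; each number in a solvent rests on single points at the gas-phase geometries and is set against the gas phase; 0.5 kcal/mol or less counts as about the same. The calculation gives this step a barrier of 41.1 kcal/mol in the gas phase.

In the conductor-like model acetonitrile lowers the barrier by 3.2 kcal/mol and toluene lowers it by 1.6 kcal/mol. In SMD acetonitrile lowers the barrier by 2.3 kcal/mol and toluene lowers it by 0.9 kcal/mol. Between the conductor-like model and SMD the barrier differs most for acetonitrile: by 0.9 kcal/mol, SMD's being the higher.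

Charges are IAO charges. The labelled atoms are the six ring atoms as drawn, namely the carbonyl carbon C8, the ring oxygen O2, the methylene carbon C6, the alkene carbons C3 and C7, and the aryl-bearing carbon C9; at them C6-C8 breaks, C9-O2 breaks, C6-C3 rises to a double bond, C7-C9 rises to a double bond, O2-C8 rises to a double bond, and C3-C7 drops to a single bond. At the transition state the labelled atoms bear about as much charge, signs aside, as at the reactant end of the path. Of every 100 steps computed alike whose labelled atoms bear about as much charge, signs aside, at the transition state, acetonitrile in the conductor-like model lowers the barrier in 51, leaves it about the same in 33 and raises it in 16: this step is one of the 51 with the lower barrier; in SMD acetonitrile lowers this step's barrier. On the same geometries the more reliable ωB97M-V/def2-TZVP gives this step a gas-phase barrier of 48.7 kcal/mol.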